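In `C[CH:2]([CH2:3][CH:9]=O)[CH2:6]N` the carbon C2 carries a methyl group and two methylene arms. One arm is C3, which bears the aldehyde carbon C9. The other arm is C6, which bears the amino group. The products are `C[CH:2]=[CH2:3]` and `N[CH2:6][CH:9]=O`, and reading them against the reactant fixes what has to happen. C2-C6 breaks, and the aminomethyl unit leaves the branching carbon. C3-C9 breaks, and the formyl group leaves its methylene. C6-C9 forms and joins the two departing fragments into the amino aldehyde. C2-C3 rises to a double bond and, with the methyl group still on C2, becomes the alkene. The four labelled carbons C2, C3, C9 and C6 are all that take part, and at the saddle point the reacting atoms form a ring of four atoms.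

Two carbon-carbon single bonds are given up, while one new single bond and one new pi bond are made. How high is the barrier for such an exchange, and how does the energy of the product side stand against that of the reactant? And how does each number depend on the level chosen for the energy? The saddle point and the minima on both sides were optimised at B3LYP-D3(BJ)/def2-SVP, and every other level is a single point on those structures. As a convention, energies are given in electronic energy at B3LYP-D3(BJ)/def2-SVP in the gas phase, unless something else is named, and a barrier is counted from the minimum at the reactant end of the path.

At the geometry's own level the step has an 86.2 kcal/mol barrier in electronic energy above the minimum at the reactant end of the path at B3LYP-D3(BJ)/def2-SVP in the gas phase. Between the two ends of the path the calculation finds a reaction energy in electronic energy between the minima at the two ends of the path at B3LYP-D3(BJ)/def2-SVP in the gas phase that comes to 21.6 kcal/mol.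

The next level keeps the same name apart from the dispersion term. It yields an 86.4 kcal/mol barrier in electronic energy above the minimum at the reactant end of the path at B3LYP/def2-SVP//B3LYP-D3(BJ)/def2-SVP in the gas phase. In electronic energy in the gas phase, the change from B3LYP-D3(BJ)/def2-SVP to B3LYP/def2-SVP//B3LYP-D3(BJ)/def2-SVP moves the barrier, counted from the minimum at the reactant end of the path, by 0.1 kcal/mol, which counts as about the same. For the two ends this level returns a reaction energy in electronic energy between the minima at the two ends of the path at B3LYP/def2-SVP//B3LYP-D3(BJ)/def2-SVP in the gas phase that comes to 19.2 kcal/mol.

The third level differs in both parts of its name. Here the saddle point stands at an 88.6 kcal/mol barrier in electronic energy above the minimum at the reactant end of the path at ωB97M-V/def2-TZVP//B3LYP-D3(BJ)/def2-SVP in the gas phase. For the products it comes with a reaction energy in electronic energy between the minima at the two ends of the path at ωB97M-V/def2-TZVP//B3LYP-D3(BJ)/def2-SVP in the gas phase that comes to 21.7 kcal/mol. Against the geometry's own level, in electronic energy in the gas phase, the change from B3LYP-D3(BJ)/def2-SVP to ωB97M-V/def2-TZVP//B3LYP-D3(BJ)/def2-SVP raises the barrier, counted from the minimum at the reactant end of the path, by 2.3 kcal/mol.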